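The bonds to make in `FC(F)(F)/[C:4]([CH:7]=[CH2:9])=[CH:8]\COC/[CH:1]=[CH:3]/C(F)(F)F>>FC(F)(F)[C:4]1=[CH:7][CH2:9][C@H:3](C(F)(F)F)[C@H:1]2COC[C@@H:8]12` are C9-C3 and C8-C1, two new carbon-carbon single bonds. As drawn, from left to right, this step is an intramolecular Diels-Alder reaction. The drawing has no bond that breaks outright, and the rest of the work is a reshuffle of double bonds. C9-C7 drops to a single bond, C4-C8 drops to a single bond and C3-C1 drops to a single bond. C7-C4 rises to a double bond.

Now the starting material, read off the drawing. It is one open chain with both reaction partners built in. The diene is the run of four carbons C9, C7, C4 and C8, and C9 is a bare methylene end. The dienophile is the alkene made of C1 and C3, at the other end of the same chain. A link of three atoms joins C8 to C1: a methylene, the ether oxygen, and another methylene.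

Next, what sits on the reacting carbons. C4 carries a trifluoromethyl group, and C3 carries another. C7 carries one hydrogen and C9 carries two. C8 and C1 each carry one hydrogen and one methylene of the link.

The product is a bicycle: a six-membered carbon ring fused to a five-membered ring that holds the oxygen. The carbon ring runs C4, C7, C9, C3, C1, C8, and the oxygen ring shares C1 and C8 with it. C4 keeps its trifluoromethyl group and now stands in the ring alkene with C7. C3 keeps its trifluoromethyl group and is now a saturated ring carbon with one hydrogen. C3, C1 and C8 are the three stereocentres of the product as drawn.

The saddle point in the calculation has the shape called cis: the two rings meet at a reacting carbon-carbon bond, and the two atoms on its carbons that lie in neither ring are on the same side of that bond.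

How far a bond has come means the share that it has made of its change in Wiberg bond order between the path's two ends; energies are electronic, at B3LYP-D3(BJ)/def2-SVP, in the gas phase, counted from the minimum at the reactant end of the path. 18.0 kcal/mol up to the saddle point, -44.8 kcal/mol from end to end of the path. At the saddle point C9-C3 measures 2.32 Å (bond order 0.32) and C8-C1 measures 2.27 Å (bond order 0.31). On the mean the two forming bonds have come 32% of their way at the saddle point; the 342 steps of its class computed alike show a median of 35%, eight of ten between 33% and 37%: this step lies at the lower edge of that span, within a point of its end. Cut in two at their median reaction energy, -36.4 kcal/mol, these steps part so: the more downhill half has its saddle points at a median of 34%, the other half at 36%: in this class the bonds have come less far at the saddle points of the more downhill steps; this step is of the more downhill half. From class to class: of the 167 classes computed alike, the third whose median reaction energies are the most downhill (-107.9 kcal/mol to -35.0 kcal/mol) has its classes' saddle points at a median of 26%, the middle third 39%, the third at the uphill end (-7.8 kcal/mol to +38.4 kcal/mol) 51%; this step's class, at -36.4 kcal/mol, is of the first third; for related steps textbooks know this direction, the more downhill the earlier the saddle point, as the Hammond postulate. Eight of ten or more of the steps of this step's class keep within 2 points of its median; allow for as much on a next step of the class; less far the more downhill that next step is.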